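`CC(=O)[CH:9]=[N+:5]=[N-:6].FC(F)(F)[C:2]#[N:3]`

The bonds to make and to break sit between the labelled atoms C9, C2, N3, N5 and N6 of this reaction: `CC(=O)[CH:9]=[N+:5]=[N-:6].FC(F)(F)[C:2]#[N:3]>>CC(=O)[C@H:9]1[N:5]=[N:6][N:3]=[C:2]1C(F)(F)F`. As drawn, from left to right, this step is a 1,3-dipolar cycloaddition of a diazo compound to a nitrile.

Start with the two new links, because those are what a synthetic chemist looks for on any plan. C9-C2 forms, joining the carbon of the diazo unit to the nitrile carbon. N6-N3 forms, joining the end nitrogen of the diazo unit to the nitrile nitrogen. The other bonds of the reacting atoms are then accounted for one by one. C9-N5 drops to a single bond. C2-N3 drops to a double bond. N5-N6 is drawn as a double bond on both sides of the arrow, and the drawing alone shows no change there. Every pair of atoms joined on the left is still joined on the right, so nothing is cut outright.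

Now the substituents. On the left, C9 carries one hydrogen and an acetyl group, a ketone carbonyl with a methyl group on it, and it is joined to the chain N5 and N6. N5 is drawn with a formal plus charge and N6 with a formal minus charge. The nitrile partner is small: C2 carries a trifluoromethyl group, and N3 carries nothing beyond its link to C2.

On the right, the formal charges are gone and a ring of five atoms has closed, running C9, N5, N6, N3, C2 and back to C9. C9 now has four single bonds, to its hydrogen, the acetyl group, N5 and C2, and it is drawn with one defined configuration. C2 keeps its trifluoromethyl group and has its double bond to N3. The acetyl group and the trifluoromethyl group therefore stand on neighbouring ring carbons, the two ends of the new C9-C2 bond. N5, N6 and N3 carry no substituents at all.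

At the saddle point the reacting atoms form a ring of five atoms, and the acetyl carbonyl group is s-trans to the reacting C9-N5 double bond.

Counted from the complex of the two partners, the energies are electronic, at B3LYP-D3(BJ)/def2-SVP in the gas phase; how far a bond has come is measured by the share made of its change in Wiberg bond order from end to end of the path. 20.1 kcal/mol is the barrier, -3.1 kcal/mol the reaction energy. At the saddle point C9-C2 measures 1.96 Å (bond order 0.46) and N6-N3 measures 2.30 Å (bond order 0.28). There the two forming bonds have come 36% of their way on the mean; in its class, 53 steps computed alike, the median is 33% and eight of ten lie between 28% and 37%: this step lies at the upper edge of that span, within a point of its end. Up to a reaction energy of -10.0 kcal/mol, their median, these steps make up the more downhill half, with saddle points at a median of 31%; the other half at 36%: in this class the bonds have come less far at the saddle points of the more downhill steps; this step is of the less downhill half. From class to class: of the 154 classes computed alike, the third whose median reaction energies are the most downhill (-108.0 kcal/mol to -35.0 kcal/mol) has its classes' saddle points at a median of 26%, the middle third 39%, the third at the uphill end (-10.0 kcal/mol to +38.3 kcal/mol) 51%; this step's class, at -10.0 kcal/mol, is of the last third; for related steps textbooks know this direction, the more downhill the earlier the saddle point, as the Hammond postulate. In 55 of every 100 steps of this step's class the bond that stands in C9-C2's place is further along at the saddle point than the one in N6-N3's, in 0 the other way round; in 45 the two are level or no call can be made; in this step C9-C2 is the further along. Eight of ten or more of the steps of this step's class keep within 5 points of its median; allow for as much on a next step of the class; less far the more downhill that next step is.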